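Begin at the reactant end of the path, with nothing joined yet and nothing taken on trust. The reaction as drawn is `CN(C)C(=O)[C:1]#[N+:5][N-:9]C.C/[CH:8]=[N:3]/C>>CN(C)C(=O)[C:1]1=[N:5][N:9](C)[C@@H:8](C)[N:3]1C`. The step drawn here, read from left to right, is a 1,3-dipolar cycloaddition of a nitrile imine to an imine.

Read the left side atom by atom. In `CN(C)C(=O)[C:1]#[N+:5][N-:9]C`, C1 carries the dimethylamide group and is drawn with a triple bond to N5. N5 bears the formal positive charge, and N9, bonded to N5 and to a methyl group, bears the formal negative charge. In `C/[CH:8]=[N:3]/C`, C8 carries a methyl group and a hydrogen and is drawn with a double bond to N3, which has a methyl group of its own.

Now check the right side. `CN(C)C(=O)[C:1]1=[N:5][N:9](C)[C@@H:8](C)[N:3]1C` holds a ring of five atoms: C1, N5, N9, C8 and N3, in that order around the ring, with N3 joined back to C1. Two bonds form, C1-N3 and N9-C8. N3-C8 drops to a single bond. C1-N5, triple on the left, is drawn double on the right. C8 keeps its methyl group and its hydrogen, N3 and N9 keep their methyl groups, and C1 keeps the dimethylamide group.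

So much can be read from the drawing. Distances and heights are another matter: those have to come from the calculation, and its terms need pinning down. Here the level is B3LYP-D3(BJ)/def2-SVP in the gas phase, energies are told in electronic energy and a barrier is measured from the complex of the two partners, save where something else is named. In addition, by bond order is meant the Wiberg bond order in the IAO basis, by charge the IAO charge.

What separates C1 from N3 and N9 from C8 near the reactant end? Once 1% of the stretch of the path in which the bonds change lies behind, the electronic energy at B3LYP-D3(BJ)/def2-SVP in the gas phase has come to 7.2 kcal/mol above the complex of the two partners; C1-N3 measures 2.56 Å (bond order 0.06), N9-C8 measures 2.60 Å (0.07).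

The saddle point comes next, and a sceptic wants its place pinned down before its height. Where on the path does the transition state lie? 29% of the stretch of the path in which the bonds change lies before the transition state. And how far have the two forming bonds come at that saddle point? Early or late is judged here by the bond orders: on average the two forming bonds have come 23% of their way at the transition state (early under 40%, late over 60%), which makes it early; the place on the way, in per cent of the stretch, is a second measure. Along the path the bonds change in one stage.

How high does the transition state stand? The calculation gives a barrier of 11.8 kcal/mol above the complex of the two partners, in electronic energy at B3LYP-D3(BJ)/def2-SVP in the gas phase. Beside it stands a barrier of 14.7 kcal/mol above the complex of the two partners, in electronic energy at ωB97M-V/def2-TZVP//B3LYP-D3(BJ)/def2-SVP in the gas phase.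

Beyond the transition state, what do C1-N3 and N9-C8 measure? Once 98% of the stretch of the path in which the bonds change lies behind, the electronic energy at B3LYP-D3(BJ)/def2-SVP in the gas phase has come to 37.7 kcal/mol below the complex of the two partners; C1-N3 measures 1.44 Å (bond order 1.02), N9-C8 measures 1.49 Å (0.94). At 98% of that stretch the path is not yet at its end: the energy there lies 10.0 kcal/mol above the minimum at the product end of the path. The step comes with a reaction energy of -47.7 kcal/mol between the minima at the two ends of the path, in electronic energy at B3LYP-D3(BJ)/def2-SVP in the gas phase.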